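What are the lengths of the two forming bonds at the transition state of the step drawn below, where on the path does that transition state stand, and how high is its barrier?

The forecaster could see the structures, the bonds that change, the level and the medium, and it could see no number of the calculation. The reaction as drawn is `C[C:1](C)=[S+:8][O-:4].O=[N+]([O-])c1ccc([C:3]#[CH:9])cc1>>C[C:1]1(C)[S:8][O:4][CH:9]=[C:3]1c1ccc([N+](=O)[O-])cc1`. The step drawn here, read from left to right, is a 1,3-dipolar cycloaddition of a sulfine (a thiocarbonyl oxide) to an alkyne. Here partner A is `C[C:1](C)=[S+:8][O-:4]`, which bears C1, O4 and S8, and partner B is `[CH:9]#[C:3]c1ccc([N+](=O)[O-])cc1`, which bears C3 and C9.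

The drawing can be read directly. C1 carries two methyl groups and is double-bonded to S8, and S8 carries O4. C3 is the alkyne carbon that bears the nitrophenyl ring, and C9 is the terminal alkyne carbon with its hydrogen. Two bonds form, C1-C3 and O4-C9, and the product holds a five-membered ring of C1, S8, O4, C9 and C3. In that ring C1-S8 drops to a single bond, and the triple bond C3-C9 has become a double bond.

The forecaster reasoned that C1 with its two methyl groups and C3 with its aryl ring would make an awkward pair. It also thought that the terminal C9 would be the more electrophilic end of the alkyne. It expected the small oxygen O4 to reach the open carbon C9 with ease, and it expected C1-C3 to stay the longer of the two forming bonds at the transition state. The forecaster pictured forming bonds that would be long yet past first contact. It concluded that the transition state would be central. The forecaster expected the closure to release energy, with two pi bonds traded for two new single bonds. It also expected the awkward pairing and a supposed loss of conjugation between alkyne and aryl ring (a mistake, as the ring stays conjugated with the remaining C3-C9 double bond) to add to the cost, and the forecaster judged the barrier from that balance.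

The optimised structure of the transition state has a C1-C3 distance of 2.65 Å at the transition state. The forecast of 2.30 Å for C1-C3 is 0.35 Å shorter than the calculated value. The second forming bond appears in the same structure with an O4-C9 distance of 1.80 Å. The forecast of 2.05 Å for O4-C9 is 0.25 Å longer than the calculated value. For scale, the path arrives at a C1-C3 distance of 1.54 Å at the product end of the path and an O4-C9 distance of 1.34 Å.

How far have the bonds come? The bond orders are of Wiberg's kind, in the IAO basis and the charges are IAO charges, at B3LYP-D3(BJ)/def2-SVP. The transition state has a C1-C3 bond order of 0.19 at the transition state and an O4-C9 bond order of 0.50. Beside them stand a C1-S8 bond order of 1.37, a C3-C9 bond order of 2.33 and an S8-O4 bond order of 1.05. In terms of progress, C1-C3 has made 19% of its change in bond order, while O4-C9 has made 44% of its change in bond order. On average the two forming bonds stand at 32% of their change in bond order, and the structure has a synchronicity of 0.62 at the transition state. The blind forecast that the transition state would be central does not hold: this is an early transition state.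

What does it cost to reach this structure? Unless something else is named, an energy here is an electronic energy at ωB97M-V/def2-TZVP on geometries from B3LYP-D3(BJ)/def2-SVP in the gas phase, and a barrier is counted from the separated molecules. Split into its parts, the cost reads as follows in the calculation: the 12.2 kcal/mol of electronic energy to distort partner A, the 10.0 kcal/mol of electronic energy to distort partner B and the electronic interaction energy of -12.1 kcal/mol between them add up to the barrier of 10.1 kcal/mol in electronic energy above the separated molecules at B3LYP-D3(BJ)/def2-SVP in the gas phase. The electronic distortion energy of partner B at B3LYP-D3(BJ)/def2-SVP in the gas phase, 10.0 kcal/mol, is smaller than that of partner A, 12.2 kcal/mol.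

Continuum media enter next. Going from the gas phase to the SMD (solvation model based on density) continuum model of toluene at B3LYP-D3(BJ)/def2-SVP, in electronic energy, raises the barrier, counted from the separated molecules, by 2.0 kcal/mol. Going from the gas phase to the SMD (solvation model based on density) continuum model of acetonitrile at B3LYP-D3(BJ)/def2-SVP, in electronic energy, raises the barrier, counted from the separated molecules, by 2.7 kcal/mol.

The step as a whole comes to a -45.6 kcal/mol reaction energy in electronic energy between the separate, relaxed molecules of the two sides at ωB97M-V/def2-TZVP//B3LYP-D3(BJ)/def2-SVP in the gas phase.

The remaining question is the height of the barrier itself. Keeping the structures of the saddle point and of the minima on both sides as B3LYP-D3(BJ)/def2-SVP gave them, the barrier in electronic energy above the separated molecules in the gas phase is 10.1 kcal/mol at B3LYP-D3(BJ)/def2-SVP, 14.2 kcal/mol at M06-2X/6-31G(d), 22.4 kcal/mol at M06-2X/def2-TZVP, 15.7 kcal/mol at ωB97X-D/def2-SVP and 23.0 kcal/mol at ωB97M-V/def2-TZVP. The blind forecast of 22.0 kcal/mol for the barrier in electronic energy above the separated molecules at ωB97M-V/def2-TZVP//B3LYP-D3(BJ)/def2-SVP in the gas phase lies 1.0 kcal/mol under the calculated value and counts as a hit.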